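`COC(=O)[C:4](C)=[C:5]=O.C1C[CH:1]=[CH:2]1`

Two bonds have to be made in this step: C4-C1 forms and C5-C2 forms. No bond of the drawn structures is broken outright. C4-C5, drawn double in the reactant, drops to a single bond, and C2-C1, the double bond of the ring partner, drops to a single bond as well.

The two reactants are `COC(=O)[C:4](C)=[C:5]=O` and `C1C[CH:1]=[CH:2]1`. In the former, C4 carries a methyl group and a methyl ester group, and C5 is the carbon that also bears the terminal oxygen. In the latter, C1 and C2 are the two alkene carbons of a four-membered ring. The product `COC(=O)[C@:4]1(C)[C:5](=O)[C@H:2]2CC[C@@H:1]12` holds a new four-membered ring made of C4, C5, C2 and C1, fused to the old one along C2-C1, with C5 kept as a ketone carbon. In the saddle point located for this step, the ester carbonyl group is s-cis to the reacting C4-C5 double bond.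

The saddle point and the minima on both sides were optimised at B3LYP-D3(BJ)/def2-SVP, in the gas phase. Every other level treated here is a single point on those structures. What remains open can be put as questions. How high is the barrier at the level of the geometries? What do the other two levels give for the same set of structures? And what reaction energy goes with each of them?

A convention is needed at this point: unless something else is named, an energy here is an electronic energy at B3LYP-D3(BJ)/def2-SVP in the gas phase, and a barrier is counted from the separated molecules.

As for the height of the saddle point, keeping the structures of the saddle point and of the minima on both sides as B3LYP-D3(BJ)/def2-SVP gave them, the barrier in electronic energy above the separated molecules in the gas phase is 14.2 kcal/mol at B3LYP-D3(BJ)/def2-SVP, 19.2 kcal/mol at B3LYP-D3(BJ)/def2-TZVP and 21.6 kcal/mol at ωB97X-D/def2-TZVP.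

The reaction energies are taken in the same order of levels. The calculation yields a -26.0 kcal/mol reaction energy in electronic energy between the separate, relaxed molecules of the two sides at B3LYP-D3(BJ)/def2-SVP in the gas phase. Next comes a -19.0 kcal/mol reaction energy in electronic energy between the separate, relaxed molecules of the two sides at B3LYP-D3(BJ)/def2-TZVP//B3LYP-D3(BJ)/def2-SVP in the gas phase. The third level gives a -26.0 kcal/mol reaction energy in electronic energy between the separate, relaxed molecules of the two sides at ωB97X-D/def2-TZVP//B3LYP-D3(BJ)/def2-SVP in the gas phase.

There remain the shifts of the barrier against the level of the geometries. For the second level, going from B3LYP-D3(BJ)/def2-SVP to B3LYP-D3(BJ)/def2-TZVP//B3LYP-D3(BJ)/def2-SVP, in electronic energy in the gas phase, raises the barrier, counted from the separated molecules, by 5.1 kcal/mol. For the third level, going from B3LYP-D3(BJ)/def2-SVP to ωB97X-D/def2-TZVP//B3LYP-D3(BJ)/def2-SVP, in electronic energy in the gas phase, raises the barrier, counted from the separated molecules, by 7.5 kcal/mol.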